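Which bonds change in the step `C/[C:9](C[C:8](=O)[NH2:6])=[N:5]\O>>C[C@@:9]1([NH2:6])C[C:8](=O)[N:5]1O`, and what margin belongs on the barrier of a further step of its class?

The bonds change in a ring of four reacting atoms at the saddle point, C9, N5, C8 and N6 in their order round that ring. Two carbon-nitrogen bonds form, a carbon-nitrogen bond breaks and a carbon-nitrogen double bond becomes a single bond: this step and the other members of its class, steps that start from one molecule, taken from a public data set and computed anew, share this pattern of bonds. The class takes in which changing bonds share an atom and leaves out all else in a structure; in size the members go up to 10 non-hydrogen atoms.

The reactant is an open chain of four carbons. A methyl group stands on C9, and a methylene group links C9 to C8. C9 carries a double bond to N5, and N5 bears a hydroxyl group, the oxime end of the molecule. C8 is the carbonyl carbon of a primary amide, and its nitrogen N6 bears two hydrogens. C8-N6 breaks. C9-N6 forms. C8-N5 forms. C9-N5 drops to a single bond. New in the product is a ring of four atoms, C9, N5, C8 and the methylene carbon, a lactam. C9 now bears the amino group N6 beside its methyl group, N5 bears its hydroxyl group between C9 and C8, and the carbonyl carbon C8 now has the ring nitrogen N5 as its amide nitrogen.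

In this class one molecule passes through the saddle point; its barriers here are measured from the minimum at the reactant end of the path, at B3LYP-D3(BJ)/def2-SVP, gas phase, on that level's own geometries and harmonic frequencies. A barrier with zero-point energy is the electronic barrier plus the change in the energy that vibrations retain at absolute zero. With zero-point energy the barrier of this step reads 74.2 kcal/mol, in electronic energy 75.1 kcal/mol: they differ by the correction, -0.9 kcal/mol. Counted over 97 of the class's steps, the correction has a median of -1.9 kcal/mol; the middle four fifths reach from -3.4 kcal/mol to -1.0 kcal/mol; the step told here lies over that range. Taking 1.9 kcal/mol off the electronic barrier of each of these steps gave the one with zero-point energy to within 1.5 kcal/mol in at least four cases in five: the margin to keep. Here: 73.2 kcal/mol with the median correction, 74.2 kcal/mol by the calculation: 1.0 kcal/mol apart, inside the margin; the margin is the longer of that range's two sides from the median, so a step beyond the end nearer the median can still lie inside it.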